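Exam question: for the step `C[N-:4][N+:2]#[C:7]c1ccccc1.C[C:5]#[CH:8]>>C[n:4]1[n:2][c:7](-c2ccccc2)[c:5](C)[cH:8]1`, how high is the barrier, how long are the two forming bonds at the transition state, and how far along the path does that transition state lie?

On seeing the structures, the forecaster thought that the anionic N4, the cationic N2 and the triply bonded C7 made up a linear stabilised dipole. As drawn, from left to right, this step is a 1,3-dipolar cycloaddition of a nitrile imine to an alkyne. Partner A is `C[N-:4][N+:2]#[C:7]c1ccccc1`, which bears N2, N4 and C7, and partner B is `[CH:8]#[C:5]C`, which bears C5 and C8. Partner A carries a phenyl group on C7 and a methyl group on N4. Partner B carries a methyl group on C5 and a hydrogen atom on C8. Two bonds form in this step, C7-C5 and N4-C8. The product `Cc1cn(C)nc1-c1ccccc1` holds a five-membered ring with two neighbouring nitrogen atoms.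

The forecaster reasoned that the carbon end of the dipole should bond most strongly. It reasoned that C7 should therefore run ahead of N4 in bonding. The forecaster expected the carbon-carbon bond to be the shorter of the two at the transition state. It judged that the methyl group on C5 would stand against the phenyl-bearing end of the dipole. That contact was thought to raise the barrier above that of an alkyne without the methyl group, and it was thought to bring the two forming lengths closer. The forecaster argued that a stabilised dipole and a weakly activated alkyne should keep the barrier from climbing far all the same. The forecaster reasoned that closing the ring from a dipole and an alkyne should release a great deal of energy, so it concluded that the transition state should be early. It expected both forming bonds to be still long at that point.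

Turning to the calculation, the path has a single stage, and its saddle point has a single imaginary frequency of 360i cm-1. For the new carbon-carbon bond, the optimised structure has C7-C5 at 2.40 Å at the transition state. The forecast of 2.25 Å for C7-C5 turned out 0.15 Å too short, which counts as a hit. The same bond finishes with C7-C5 at 1.43 Å at the product end of the path. On the nitrogen side the saddle point shows N4-C8 at 2.34 Å at the transition state. The forecast of 2.40 Å for N4-C8 turned out 0.06 Å too long, which counts as a hit. The guess that the carbon-carbon bond would be the shorter of the two did not hold, as the shorter one is N4-C8. That bond finishes with N4-C8 at 1.36 Å at the product end of the path. In the motion across the saddle point, C7-C5 makes up 57% of the stretching of the two forming bonds in the imaginary mode, and N4-C8 makes up 43% of the stretching of the two forming bonds in the imaginary mode.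

Now the height of the step. For the energies, unless the sentence names something else, read every energy as electronic energy at ωB97M-V/def2-TZVP on geometries from B3LYP-D3(BJ)/def2-SVP in the gas phase and every barrier as measured from the complex of the two partners. The barrier in electronic energy above the complex of the two partners in the gas phase, always with the saddle point and the minima on both sides as optimised at B3LYP-D3(BJ)/def2-SVP, comes to 12.1 kcal/mol at B3LYP-D3(BJ)/def2-SVP, 13.6 kcal/mol at M06-2X/6-31G(d), 15.5 kcal/mol at M06-2X/def2-TZVP, 14.8 kcal/mol at ωB97X-D/6-311+G(d,p) and 14.0 kcal/mol at ωB97M-V/def2-TZVP. The blind forecast of 14.0 kcal/mol for the barrier in electronic energy above the complex of the two partners at ωB97M-V/def2-TZVP//B3LYP-D3(BJ)/def2-SVP in the gas phase turned out exactly right, which counts as a hit. For the whole step the calculation arrives at a reaction energy that comes to -106.1 kcal/mol in electronic energy between the minima at the two ends of the path at ωB97M-V/def2-TZVP//B3LYP-D3(BJ)/def2-SVP in the gas phase. Among the frontier orbitals, the gap from the HOMO of partner B to the LUMO of partner A at B3LYP-D3(BJ)/def2-SVP, 5.9 eV, is smaller than the gap from the HOMO of partner A to the LUMO of partner B at B3LYP-D3(BJ)/def2-SVP, 7.1 eV.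

What remains is the state of the bonds at the saddle point. For this question, the charges are IAO charges and the bond orders are of Wiberg's kind, in the IAO basis, at B3LYP-D3(BJ)/def2-SVP. Between the partners, partner A has given up 0.04 e of charge at the transition state, and partner B has taken up 0.04 e of charge at the transition state. On partner A, the atom N4 moves from N4 with a charge of -0.27 e at the reactant end of the path to N4 with a charge of -0.20 e at the transition state. The other dipole end moves from C7 with a charge of -0.06 e at the reactant end of the path to C7 with a charge of -0.01 e at the transition state. Among the new bonds, the bond order of C7-C5 at the transition state, 0.21, and that of N4-C8, 0.21, are about the same. The bonds inherited from the partners stand with a C7-N2 bond order of 2.02 at the transition state and a C5-C8 bond order of 2.63. The two forming bonds have made 16% of their change in bond order on average. At the transition state, N4-C8 and C7-C5 are about equally far along. The blind forecast that the transition state would be early holds: this is an early transition state.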